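Look at the two molecules as drawn before you think about any energy. In `O[CH:4]=[O:5]` the carbon C4 carries a hydrogen, a hydroxyl group and the doubly bonded oxygen O5. In `C/[N:8]=[N:6]/N` the nitrogen N8 bears a methyl group, N6 bears an amino group, and the two are joined by a double bond. What has to happen to reach `C[N:8]1[N:6](N)[O:5][CH:4]1O`? N8-C4 forms and N6-O5 forms. C4-O5 drops to a single bond, and N6-N8 drops to a single bond as well. The hydroxyl, methyl and amino groups stay where they were. And the shape at the saddle point? There the reacting atoms C4, O5, N6 and N8 form a ring of four atoms.

The saddle point and the minima on both sides were optimised at B3LYP-D3(BJ)/def2-SVP, and each other level is a single point on those structures. Now you can put the questions. How high is the barrier at the geometry's own level? What do the other two levels give for it? What does the dispersion term contribute?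

You need a convention before any energy: barriers are counted from the separated molecules; unless something else is named they are given in electronic energy, in the gas phase, at B3LYP-D3(BJ)/def2-SVP. For the geometry's own level the calculation finds a barrier of 59.6 kcal/mol in electronic energy above the separated molecules at B3LYP-D3(BJ)/def2-SVP in the gas phase. Take away the dispersion term and you have a barrier of 64.4 kcal/mol in electronic energy above the separated molecules at B3LYP/def2-SVP//B3LYP-D3(BJ)/def2-SVP in the gas phase. Turn to the remaining level and you get a barrier of 63.7 kcal/mol in electronic energy above the separated molecules at M06-2X/def2-TZVP//B3LYP-D3(BJ)/def2-SVP in the gas phase.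

What about the differences? As for dispersion, at B3LYP-D3(BJ)/def2-SVP, in electronic energy, the D3(BJ) dispersion term lowers the barrier, counted from the separated molecules, by 4.8 kcal/mol. As for the change of level, set against B3LYP-D3(BJ)/def2-SVP, M06-2X/def2-TZVP//B3LYP-D3(BJ)/def2-SVP raises the barrier, counted from the separated molecules, by 4.2 kcal/mol, both in electronic energy in the gas phase.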